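`CC[C@:4]1(c2ccc(Br)cc2)[CH2:3][C:8](=O)[O:7]1`

Which bonds have to be made and broken among C3, C4, O7 and C8? You read that off the step as drawn: `CC[C@:4]1(c2ccc(Br)cc2)[CH2:3][C:8](=O)[O:7]1>>CC[C:4](c1ccc(Br)cc1)=[O:7].O=[C:8]=[CH2:3]`.

As drawn, from left to right, this step is a [2+2] cycloreversion of a beta-lactone to a ketene and a carbonyl compound.

Start on the left, where you have one molecule, built on a four-membered ring of C4, C3, C8 and O7. What has to go? C3-C4 breaks, and O7-C8 breaks. Notice that these two bonds share no atom, and you can see at once what that does to the ring: it comes apart into a piece holding C4 and O7 and a piece holding C3 and C8. What is new on the right, then? You find no bond between atoms that were unbonded on the left. Instead, C4-O7 rises to a double bond, and this is the carbonyl group of the ketone. C3-C8 rises to a double bond as well, and this one belongs to ketene, the smaller of the two product molecules by atom count. And what sits at the reacting atoms? C4 bears an ethyl group and a para-bromophenyl group. As drawn, it is a stereocentre in the reactant, and in the ketone it is a carbonyl carbon with no stereo mark. C3 is a methylene carbon, and in ketene it is the methylene end. C8 bears the carbonyl oxygen of the lactone.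

In this class one molecule becomes two; geometries, harmonic frequencies and energies are all computed at B3LYP-D3(BJ)/def2-SVP in the gas phase; both reaction energies are differences between the separate, relaxed molecules of the two sides, product side less reactant side; 298.15 K, every species an ideal gas at 1 atm.

A correction of -17.1 kcal/mol leads from this step's reaction energy of 25.6 kcal/mol in electronic energy to 8.5 kcal/mol in free energy.

By itself the entropy term is -13.6 kcal/mol: each of the two products has translation and rotation of its own, where the one reactant had a single share; the remaining -3.5 kcal/mol of the correction comes from zero-point energy and thermal enthalpy.

Whatever the class, over 8,144 computed steps in which one molecule becomes two, the largest with 24 non-hydrogen atoms, -15.1 kcal/mol is the median correction, and from -17.1 kcal/mol to -13.3 kcal/mol lie four in five; so a step of no known class is estimated by its electronic reaction energy less 15.1 kcal/mol, with 2.0 kcal/mol as the margin. That margin comes from the steps counted, most of which lose a small molecule, and does not hold for every class: many steps that split a molecule take off about 18 kcal/mol.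

Counting this class alone, 167 steps give a median correction of -17.5 kcal/mol, four in five between -18.4 kcal/mol and -16.9 kcal/mol; this step lies inside that range.

The finer rule puts the reaction energy in free energy of a further step of the class at its electronic reaction energy less 17.5 kcal/mol, margin 0.9 kcal/mol, as far as that range reaches from the median; the two margins come from how far the corrections scatter; the error of the level itself is in neither.

For this step the count of molecules alone leads to 10.5 kcal/mol, the calculation to 8.5 kcal/mol: a gap of 2.0 kcal/mol, inside the count's margin of 2.0 kcal/mol.

The class's rule on this step: 25.6 kcal/mol less 17.5 kcal/mol gives 8.1 kcal/mol, 0.4 kcal/mol from the computed 8.5 kcal/mol, inside the class's margin of 0.9 kcal/mol; here the class's rule comes nearer.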